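Which bonds have to be made and broken in `C[C:8](=O)[N:9](C)/[C:2](C)=[N:3]/c1cccc(F)c1>>C[C:8](=O)[N:3](c1cccc(F)c1)/[C:2](C)=[N:9]/C`? C8-N3 is the new bond, and C8-N9 is the bond that breaks.

The step drawn here, read from left to right, is a 1,3-shift of an acyl group between the two nitrogens of an amidine.

What does the reactant hold at these atoms? C8 is the carbonyl carbon of an acetyl group: it bears its oxygen and a methyl group, and its remaining bond goes to N9. N9 has three single bonds, to C8, to a methyl group and to C2. C2 bears a methyl group of its own and is joined to N3 by the double bond of the amidine. N3 bears a benzene ring, and that ring has a fluorine meta to the ring carbon on N3.

What does the product hold at the same atoms? C8 has passed from N9 to N3. N3 now has three single bonds, to C8, to C2 and to the ring carbon. N9 has two neighbours, C2 and its methyl group.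

What happens to the bonds between the two nitrogens and C2? N9-C2 rises to a double bond, and C2-N3 drops to a single bond.

Are the two sides the same molecule? The nitrogen that C8 leaves bears a methyl group and the nitrogen that receives it bears the fluorinated ring, so reactant and product are two different isomers.

As its zero a barrier has the reactant at its lowest located minimum; the structures are the gas-phase ones throughout, and a solvent model is laid on them in single-point calculations; every barrier here is an electronic energy at B3LYP-D3(BJ)/def2-SVP.

In the gas phase this step's barrier is 30.2 kcal/mol; in a conductor-like polarizable continuum model of acetonitrile it is 27.2 kcal/mol, a shift of -3.0 kcal/mol with the change of medium.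

Across the 86 steps counted in this class, the shifts centre on a median of -2.1 kcal/mol, with eight of ten inside -3.8 kcal/mol to -0.8 kcal/mol; this step belongs to those counted and lies within that span.

Where a further step of this class comes in, take 2.1 kcal/mol off the value in the gas phase, and the result estimates that step's barrier in the conductor-like model of acetonitrile, plus or minus 1.7 kcal/mol (so far does the span reach from its median); the margin speaks of the shift alone and leaves open whether the continuum model is right; with 1.7 kcal/mol of margin on 2.1 kcal/mol, eight cases of ten share the sign of the shift, while its size runs from -3.8 kcal/mol to -0.8 kcal/mol: which way is settled, how far is not.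

With this step's own numbers the rule reads 30.2 kcal/mol less 2.1 kcal/mol, or 28.1 kcal/mol, and the calculation in the conductor-like model of acetonitrile has 27.2 kcal/mol, a distance of 0.9 kcal/mol, inside the margin; without the 2.1 kcal/mol of the rule the gap is 3.0 kcal/mol.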